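`Fc1cccc([N:9]=[N+:3]=[N-:1])c1.C[C:5](C)=[CH2:7]`

Reading outward from the reacting atoms, the azide nitrogen N9 carries a phenyl ring with a fluorine meta to it, and the alkene carbon C5 carries two methyl groups, while its partner C7 is a plain methylene end: `Fc1cccc([N:9]=[N+:3]=[N-:1])c1.C[C:5](C)=[CH2:7]>>C[C:5]1(C)[N:9](c2cccc(F)c2)[N:3]=[N:1][CH2:7]1`. The step drawn here, read from left to right, is a 1,3-dipolar cycloaddition of an azide to an alkene. The left side holds two molecules. One is the aryl azide, a chain of three nitrogens, N9, N3 and N1, with a formal plus charge on the middle atom N3 and a formal minus charge on the end atom N1. The other is the alkene, with its one double bond between C5 and C7. The right side holds one neutral molecule built around a ring of five atoms: three nitrogens in a row and two carbons. Two bonds form. N9-C5 is new and joins the nitrogen bearing the aryl ring to the carbon bearing the two methyl groups. N1-C7 is new and joins the end nitrogen to the methylene carbon. C5-C7 drops to a single bond, and N9-N3 drops to a single bond. The one double bond in the ring lies between N3 and N1. The comparison is of electronic energies in the gas phase; one set of geometries, optimised at B3LYP-D3(BJ)/def2-SVP, serves both levels; reaction energies are differences between the separate, relaxed molecules of the two sides. This step's reaction energy reads -25.4 kcal/mol at M06-2X/def2-TZVP and -28.6 kcal/mol at ωB97M-V/def2-TZVP; that is a shift of -3.2 kcal/mol. For this class (636 counted steps), shifts run from -4.0 kcal/mol to -2.8 kcal/mol in eight cases of ten, with a median of -3.4 kcal/mol; this step is among those counted and lies inside that span. Given a further step of the class, the reaction energy at ωB97M-V/def2-TZVP is estimated as the one at M06-2X/def2-TZVP less 3.4 kcal/mol; 0.6 kcal/mol is the margin (how far that span reaches from its median); what the margin covers is the shift's spread among the counted steps, not the error of either level. Applied to this step, the rule turns -25.4 kcal/mol into -28.8 kcal/mol (less 3.4 kcal/mol), against -28.6 kcal/mol at ωB97M-V/def2-TZVP, 0.2 kcal/mol away, inside the margin.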